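Question: how does the ring of `CC1NCC(O)C1N` fall apart into `C=[NH+][CH-]C` and `N/C=C\O`, and how high is the climb?

Start with the groups on the reacting atoms, read from `C[CH:4]1[NH:7][CH2:9][CH:6](O)[CH:3]1N>>C[CH-:4][NH+:7]=[CH2:9].N/[CH:3]=[CH:6]\O`. The reactant is a saturated ring of five atoms: C4, N7, C9, C6 and C3. C4 carries a methyl group and is bonded to N7. N7 bears one hydrogen and is also bonded to C9, a methylene carbon. C6 carries the hydroxyl group, and its neighbour C3 carries the amino group. Two ring bonds are cut: C3-C4 breaks and C6-C9 breaks. That leaves a fragment of three atoms, C4, N7 and C9, drawn with a negative formal charge on C4 and a positive one on N7. In the other fragment C6-C3 rises to a double bond, with the amino and hydroxyl groups at its two ends. In the drawn product C9-N7 rises to a double bond as well.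

What would one expect from these structures alone? The forecaster reasoned that the step is the reverse of a ring-forming addition that should itself run strongly downhill over a small barrier. It reasoned that the reverse climb would have to pay that reaction energy as well as that barrier. The forecaster thought that the two donor groups on the alkene fragment would push the climb up further. On the sequence, the forecaster argued that stretching C6-C9 would put positive character on C9, which the lone pair of N7 could take up at once. The forecaster mistakenly judged that the C4 end would get no such help, though C4 is bonded to N7 just as C9 is, and on that premise it expected C6-C9 to change before C3-C4. A strongly uphill step should have a late transition state, in the forecaster's view. The forecaster pictured a single passage with no resting place between the two cleavages.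

Now the path itself, and two conventions come before it. For the energies, unless something else is named, an energy here is an electronic energy at B3LYP-D3(BJ)/def2-SVP in the gas phase, and a barrier is counted from the minimum at the reactant end of the path. For the bonds, by bond order is meant the Wiberg bond order in the IAO basis, by charge the IAO charge.

Look at the two breaking ring bonds near the reactant end: at 2% of the stretch of the path in which the bonds change the electronic energy at B3LYP-D3(BJ)/def2-SVP in the gas phase is 12.8 kcal/mol above the minimum at the reactant end of the path, with C3-C4 at 1.82 Å (bond order 0.87), C6-C9 at 1.61 Å (0.93).

Next, look at the same two bonds beyond the top of the path: at 76% of that stretch the energy is 62.9 kcal/mol, with C3-C4 at 2.67 Å (bond order 0.12), C6-C9 at 2.55 Å (0.15).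

Where does the top lie? The calculation gives this answer: the transition state lies at 63% of the stretch of the path in which the bonds change. On its position, the blind forecast that the transition state would be late holds: judged by how far the bond changes have come, the transition state is late.

Do the two bonds go one after the other? On the sequence, the forecast that C6-C9 would change before C3-C4 along the path has the numbers leaning against it: they put C3-C4 ahead, though not by enough on every measure for a firm call. At the top itself, C3-C4 and C6-C9 are about equally far along at the transition state. On the shape of the path, the blind forecast that the path would run in one stage holds: along the path the bonds change in one stage.

How high is the climb? The calculation gives a 64.3 kcal/mol barrier in electronic energy above the minimum at the reactant end of the path at B3LYP-D3(BJ)/def2-SVP in the gas phase. Beside it stands a 75.1 kcal/mol barrier in electronic energy above the minimum at the reactant end of the path at ωB97M-V/def2-TZVP//B3LYP-D3(BJ)/def2-SVP in the gas phase. On the height, the blind forecast of 58.0 kcal/mol for the barrier in electronic energy above the minimum at the reactant end of the path at B3LYP-D3(BJ)/def2-SVP in the gas phase came out 6.3 kcal/mol too low.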